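The case under discussion is `c1coc(/[CH:7]=[CH:1]\[O:5][CH2:9][C:3]#[CH:8])c1>>c1coc([C@H:7]([CH:8]=[C:3]=[CH2:9])[CH:1]=[O:5])c1`. On seeing these structures, the forecaster thought of C7, C1, O5, C9, C3 and C8 as one cyclic array of six atoms.

The drawing itself shows a chain. The furan ring stands on C7, C7 is double-bonded to C1, C1 carries O5, O5 is joined to C9, C9 is attached to C3, and C3 is triple-bonded to the terminal C8. On the right-hand side, C7 bears the furan ring, C1 and C8, while C8, C3 and C9 make a cumulated chain of two double bonds. C7-C8 forms and O5-C9 breaks. C1-O5 rises to a double bond, C7-C1 drops to a single bond, C9-C3 rises to a double bond, and C3-C8 goes from triple to double.

As drawn, from left to right, this step is a propargyl Claisen-type [3,3]-sigmatropic rearrangement to an allene.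

How high would the barrier be, how long would the two reacting bonds be at the transition state, and where along the path would that structure stand? The forecaster reasoned that the furan ring would conjugate with the C7-C1 double bond and would lower the reactant a little. It reasoned that the ring should stabilise partial radical or carbanionic character at C7 even more in the transition state. The forecaster concluded that the barrier should lie slightly under that of the unsubstituted propargyl case. The forecaster judged that the compact linear alkyne end would keep the forming C7-C8 bond fairly long at the saddle point. The breaking O5-C9 bond was expected to be stretched there as well. Both bonds were expected to stand roughly midway between their reactant and product values in bond-order terms. The forecaster concluded that the transition state would be central.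

The energies come next. What follows is electronic energy at PBE0-D3(BJ)/def2-TZVP on geometries from B3LYP-D3(BJ)/def2-SVP in the gas phase wherever nothing else is named, with each barrier counted from the minimum at the reactant end of the path. In the calculation, the path has a single stage. The climb comes out as a 29.7 kcal/mol barrier in electronic energy above the minimum at the reactant end of the path at PBE0-D3(BJ)/def2-TZVP//B3LYP-D3(BJ)/def2-SVP in the gas phase. The blind forecast of 27.0 kcal/mol for the barrier in electronic energy above the minimum at the reactant end of the path at PBE0-D3(BJ)/def2-TZVP//B3LYP-D3(BJ)/def2-SVP in the gas phase lies 2.7 kcal/mol under the calculated value. For the step as a whole, the computed balance is a reaction energy in electronic energy between the minima at the two ends of the path at PBE0-D3(BJ)/def2-TZVP//B3LYP-D3(BJ)/def2-SVP in the gas phase that comes to -16.9 kcal/mol.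

Now the geometry, beginning with the carbon-oxygen bond that is lost. The starting structure has O5-C9 at 1.42 Å at the reactant end of the path. The optimised saddle structure has O5-C9 at 1.96 Å at the transition state. The forecast of 1.95 Å for O5-C9 is 0.01 Å shorter than the calculated value and counts as a hit.

The new carbon-carbon bond is the other distance to examine. Once made, it appears as C7-C8 at 1.53 Å at the product end of the path. The calculation has C7-C8 at 2.41 Å at the transition state. The forecast of 2.25 Å for C7-C8 is 0.16 Å shorter than the calculated value.

The electronic description comes last. Bond orders are Wiberg bond orders in the IAO basis and charges are IAO charges, at B3LYP-D3(BJ)/def2-SVP. The forming and breaking bonds carry a bond order of 0.23 for C7-C8 at the transition state and a bond order of 0.41 for O5-C9. Further round the ring stand a bond order of 1.42 for C1-O5 and a bond order of 1.40 for C9-C3. The remaining two ring bonds show a bond order of 1.42 for C7-C1 and a bond order of 2.48 for C3-C8. O5 carries a charge of -0.32 e on O5 at the reactant end of the path and then a charge of -0.42 e on O5 at the transition state. C9 has a charge of -0.05 e on C9 at the reactant end of the path and then a charge of -0.15 e on C9 at the transition state.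

How far has each reacting bond come? C7-C8 has made 24% of its change in bond order, and O5-C9 has made 57% of its change in bond order. C7-C8 is thus less far along than the forecaster's guess of roughly midway. The two forming and breaking bonds have made 40% of their change in bond order on average. The step carries a synchronicity of 0.59 at the transition state. At the transition state, O5-C9 is further along than C7-C8. The blind forecast that the transition state would be central holds: the transition state is central.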